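Both reactants are built on a five-membered carbon ring. For the 3,5-difluorophenyl member the reaction as drawn is `CO[C:1](=O)[C@@:4]1(C)[CH:9]=[CH:5][C:8](c2cc(F)cc(F)c2)=[CH:7]1>>CO[C:1](=O)[C@H:7]1[C:4](C)=[CH:9][CH:5]=[C:8]1c1cc(F)cc(F)c1`. Its reactant carries the ester group and the methyl group on C4, a hydrogen on C7, and the aryl group on C8. C1-C4 breaks and C1-C7 forms, and the ester carbon C1 moves from C4 to the neighbouring C7. C7-C8 drops to a single bond and C8-C5 rises to a double bond. C5-C9 drops to a single bond and C4-C9 rises to a double bond. The other member, `CO[C:1](=O)[C@:4]1(C)[CH:9]=[CH:5][C:8](c2ccoc2)=[CH:7]1`, carries a 3-furyl group on C8 where `CO[C:1](=O)[C@@:4]1(C)[CH:9]=[CH:5][C:8](c2cc(F)cc(F)c2)=[CH:7]1` carries the 3,5-difluorophenyl group, and the rest is drawn alike apart from the opposite configuration at C4, a choice of enantiomer that does not affect the barrier. The changed group sits on C8, directly next to C7, the atom that gains a bond to C1.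

The forecaster reasoned that the ester carbon would draw electron density and leave the ring side of the transition state with partial positive character. The forecaster expected the aryl group on C8 to meet that deficit through conjugation. The 3-furyl group should donate into the ring and stabilise the bridging transition state. The two fluorines should withdraw electron density, and the 3,5-difluorophenyl group would then offer less stabilisation. The forecaster concluded that the 3-furyl member would have the lower barrier and put a number on the gap.

Energies are given in electronic energy at ωB97M-V/def2-TZVP//B3LYP-D3(BJ)/def2-SVP in the gas phase, unless something else is named, and a barrier is counted from the reactant at its lowest located minimum. The blind forecast that the 3-furyl member would have the lower barrier does not hold: the barrier in electronic energy above the reactant at its lowest located minimum at ωB97M-V/def2-TZVP//B3LYP-D3(BJ)/def2-SVP in the gas phase for the 3,5-difluorophenyl member, 29.4 kcal/mol, is lower than that for the 3-furyl member, 31.1 kcal/mol. On the size of the gap, the blind forecast of 1.5 kcal/mol for the gap by which the 3-furyl member would lie below the other, both barriers taken in electronic energy above the reactant at its lowest located minimum at ωB97M-V/def2-TZVP//B3LYP-D3(BJ)/def2-SVP in the gas phase, came out 3.2 kcal/mol too large. Read from one member to the other, the barrier in electronic energy above the reactant at its lowest located minimum at ωB97M-V/def2-TZVP//B3LYP-D3(BJ)/def2-SVP in the gas phase of the 3-furyl member lies 1.7 kcal/mol above that of the 3,5-difluorophenyl member.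

Bond orders are Wiberg bond orders in the IAO basis and charges are IAO charges, at B3LYP-D3(BJ)/def2-SVP. At the two transition states the bond to ask about is C1-C7, formed at the atom beside the changed group, and then C1-C4. At the transition state of the 3-furyl member, C1-C4 and C1-C7 are about equally far along. Across the pair, the two members are about the same in the mean share of their change in bond order that the two forming and breaking bonds have made, the charge on C1, the charge on C4, the charge on C7 and the synchronicity, all at the transition state. The transition state is central in both members. At the end of the step, the reaction energy in electronic energy between the separate, relaxed molecules of the two sides at ωB97M-V/def2-TZVP//B3LYP-D3(BJ)/def2-SVP in the gas phase for the 3,5-difluorophenyl member, -4.4 kcal/mol, and that for the 3-furyl member, -4.4 kcal/mol, are about the same. Finally, the barrier in electronic energy above the reactant at its lowest located minimum at B3LYP-D3(BJ)/def2-SVP in the gas phase for the 3-furyl member, 28.0 kcal/mol, is higher than that for the 3,5-difluorophenyl member, 26.5 kcal/mol.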